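What happens to this bicyclic molecule, and how high is its barrier?

Let us read the drawing at the reacting atoms: `C[C@@H]1C[C@:4]2(C)[N:1]=[N:3][C@H:5]1[N:9]=[N:6]2>>C[C@@H]1C[C:4](C)=[N:1][N:3]=[CH:5]1.[N:9]#[N:6]`. C4 carries a methyl group and is bonded to N1, N6 and a ring methylene. C5 carries a hydrogen and is bonded to N3, N9 and the ring carbon that bears a second methyl group.

As drawn, from left to right, this step is a retro-Diels-Alder loss of dinitrogen from the bicyclic adduct of an azine and an alkene.

In the reactant, `C[C@@H]1C[C@:4]2(C)[N:1]=[N:3][C@H:5]1[N:9]=[N:6]2`, C4 and C5 are the bridgehead carbons, and three bridges of two atoms each run between them. N1 and N3 make up one bridge, with a double bond between them. N6 and N9 make up another, also joined by a double bond. The third bridge is all carbon: the methylene attached to C4 and the methyl-bearing carbon attached to C5. Any two bridges close a six-membered ring, so the drawing holds three such rings, all sharing C4 and C5. The four nitrogens carry no hydrogen and no substituent.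

The bridge of N6 and N9 is the one that leaves. Two bonds break in the same step: C4-N6 and N9-C5. N6-N9 rises to a triple bond, and this pair of atoms departs as dinitrogen, `N#N`. On the remaining nitrogen bridge, C4-N1 rises to a double bond, C5-N3 rises to a double bond, and N3-N1 drops to a single bond. The carbon bridge has no bond on the list of changes.

Of the eight ring atoms in the reactant, six stay in the ring of `C[C@@H]1C[C:4](C)=[N:1][N:3]=[CH:5]1`. New in this ring are two carbon-nitrogen double bonds on either side of a nitrogen-nitrogen single bond, with C4 now bearing its methyl group on a double-bonded carbon and C5 its hydrogen.

Both barriers count from the reactant at its lowest located minimum, at B3LYP-D3(BJ)/def2-SVP, with geometries and harmonic frequencies of that level, as an ideal gas at 298.15 K and 1 atm; in this class one molecule passes through the saddle point. A Gibbs free energy of activation adds to the electronic barrier the changes in zero-point energy, thermal enthalpy and, times minus the temperature, entropy. 9.9 kcal/mol in electronic energy, 7.7 kcal/mol in free energy: a correction of -2.2 kcal/mol. One molecule keeps its translation and nearly all its rotation: the entropy term alone comes to -0.6 kcal/mol. Over 214 counted reactions of the class: a median of -2.2 kcal/mol, -2.4 kcal/mol to -1.9 kcal/mol for four in five; here it lies inside that range. Among these reactions a correction of -2.2 kcal/mol brought the electronic barrier to the one in free energy, within a margin of 0.3 kcal/mol, in at least four cases in five. Here: 9.9 kcal/mol less 2.2 kcal/mol leaves 7.7 kcal/mol, against 7.7 kcal/mol computed: 0.0 kcal/mol apart, inside the margin.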